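The bonds to be made and broken, read off `FC(F)(F)c1cccc(C[CH:9]=[O+:4][BH3-:3])c1>>FC(F)(F)c1cccc(C[CH2:9][O:4][BH2:3])c1`, are H3-C9, which forms, and B3-H3, which breaks: the hydrogen H3 passes from boron to carbon. The reactant is the adduct of borane and an aldehyde. The aldehyde's oxygen O4 is joined to the boron B3, which carries H3 and two further hydrogens. As drawn, O4 bears a formal positive charge and B3 a formal negative one, and O4 stands in a double bond to the carbonyl carbon C9. Besides O4, C9 carries one hydrogen and a methylene group. That methylene group leads to a benzene ring, which has a trifluoromethyl group in the meta position to it. B3 and C9 are both bonded to O4 and are not bonded to each other. In the product, C9 bears two hydrogens, the former H3 among them, and C9-O4 drops to a single bond. O4 and B3 carry no formal charge, and B3 has two hydrogens and O4 as its neighbours, three in all.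

This reaction's class has a card (the numbers of one class's reactions, counted together), which rests on 44 reactions of our own computing; each is, as drawn, a hydride shift from boron to carbon in the Lewis adduct of a borane and a carbonyl compound; they all start from the adduct of an aldehyde whose formyl group stands on a CH2 group, and borane or dimethylborane, and have their barrier counted from that adduct, not from the free reactants. Measured from the minimum at the reactant end of the path, every barrier here is an electronic energy at ωB97M-V/def2-TZVP//B3LYP-D3(BJ)/def2-SVP in the gas phase. 12.6 kcal/mol is the card's median barrier, and 9.7 kcal/mol to 14.0 kcal/mol holds eight of ten of its barriers. Estimating each member by the median of all the others gives a mean absolute error of 1.6 kcal/mol, and 73% of the members come out within two kcal/mol. This reaction's own estimate, made without it, is 12.5 kcal/mol. This reaction's barrier from the calculation itself is 13.4 kcal/mol. That lies inside the span of the card's middle eight tenths. The estimate stands 0.9 kcal/mol too low, which is smaller than the 1.6 kcal/mol that the card errs by on the mean. At the saddle point, H3-C9: between 1.92 Å and 2.12 Å in eight of ten of the card's reactions, 2.03 Å by the card's estimate, 2.12 Å in the calculation; B3-H3: between 1.24 Å and 1.26 Å in eight of ten of the card's reactions, 1.25 Å by the card's estimate, 1.24 Å in the calculation.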